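Which bonds have to be made and broken in `O=[CH:3][CH2:5]O.C[C:9](O)=[O:1]>>C[C@@:9](O)([O:1][CH:3]=O)[CH2:5]O`, and what does the barrier of this step come to?

This step is classed by the bonds that change in it: a carbon-carbon bond forms, a carbon-oxygen bond forms, a carbon-carbon bond breaks and a carbon-oxygen double bond becomes a single bond; the other members are steps that start from two molecules, taken from a public data set and computed anew, that share this pattern. The class takes in which changing bonds share an atom and leaves out all else in a structure; in size the members go up to 10 non-hydrogen atoms.

C5-C9 and C3-O1 are the bonds to be made, C5-C3 is the bond to be broken, and C9-O1 drops to a single bond. One molecule is glycolaldehyde, a chain of two carbons: C3 is its aldehyde carbon, bearing one hydrogen and a doubly bonded oxygen, and C5 is a methylene carbon bearing a hydroxyl group. C5-C3 is the one bond between these two carbons. The other molecule is acetic acid, whose carboxyl carbon C9 bears a methyl group, a hydroxyl group and the doubly bonded oxygen O1. Neither molecule carries a formal charge as drawn. At the saddle point C3, C5, C9 and O1 form a ring of four atoms. The product is new in two bonds. C9 now bears four different groups, namely methyl, hydroxyl, the hydroxymethyl group through C5, and the oxygen O1, and it is a stereocentre as drawn. O1 joins C9 to C3, now a formyl carbon, and these atoms make up a formate ester.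

The two barriers are taken from the separated molecules; one level serves throughout, B3LYP-D3(BJ)/def2-SVP, for geometries and harmonic frequencies too; free energies are for ideal gases at 1 atm each, 298.15 K; in this class two molecules meet at the saddle point. From electronic to Gibbs free energy a barrier adds three changes: zero-point energy, thermal enthalpy, and entropy times minus the temperature. A correction of +13.9 kcal/mol leads from this step's barrier of 70.2 kcal/mol in electronic energy to 84.1 kcal/mol in free energy. The entropy term alone comes to +14.0 kcal/mol: at the saddle point two molecules move as one unit, and free motion has turned into vibration. 72 of this class's steps give a median correction of +13.2 kcal/mol; their middle four fifths span +11.1 kcal/mol to +15.2 kcal/mol; the step told here lies inside that range. On a further step of the class add 13.2 kcal/mol to the electronic barrier and keep a margin of 2.1 kcal/mol: that held in at least four of five counted steps. The rule's answer for this step is 83.4 kcal/mol, the calculated barrier 84.1 kcal/mol; they part by 0.7 kcal/mol: inside the margin.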